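I start with what is drawn. The reactant is `CC/C(O)=C(\C)O`, with labels `C/[C:9](O)=[C:6](/[OH:8])[CH2:7]C`. C6 and C9 share a double bond. Each of them carries a hydroxyl group. On C6 that oxygen is O8. C6 also bears an ethyl group, and C7 is the methylene carbon of that ethyl group. C9 bears a methyl group.

Now the product, `[H]/[O+:8]=[C-:6]\[C:9](C)(O)[CH2:7]C`. C7 has moved. The bond C7-C9 forms. The bond C7-C6 breaks. C9 ends with four substituents: methyl, hydroxyl, ethyl and C6. C6 keeps only O8 and C9, and it is drawn with a negative formal charge next to a positive O8. C6, C7 and C9 are the three atoms of the ring at the transition state. I commit to this: an ethyl group shifts from one carbon to its neighbour.

What would one expect from the structures alone? The forecaster reasoned that the reverse shift would need hardly any activation. It reasoned that the forward step would therefore have to pay the whole energy gap between the two species, and that a small extra cost of the migration would come on top. The forecaster thought that the hydroxyl group on C6 would soften the cost by supporting the electron-deficient carbon. It inferred that a tiny reverse barrier would place the transition state close to the product, so it expected a late one. The forecaster pictured C7 bridging both carbons, so the two bonds should change together. It expected a single stage through one saddle point.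

Now I walk the path. I need conventions: barriers are counted from the minimum at the reactant end of the path; unless something else is named they are given in electronic energy, in the gas phase, at B3LYP-D3(BJ)/def2-SVP. Also, bond orders are Wiberg bond orders in the IAO basis and charges are IAO charges.

I look at the triangle on the way up, at how C7 stands between its two neighbours. 24% into the stretch of the path in which the bonds change, the electronic energy at B3LYP-D3(BJ)/def2-SVP in the gas phase stands at 70.1 kcal/mol above the minimum at the reactant end of the path; C7-C9 is 2.13 Å long (bond order 0.19), C7-C6 is 1.76 Å long (0.76).

Where is the top? The calculation gives a 79.5 kcal/mol barrier in electronic energy above the minimum at the reactant end of the path at B3LYP-D3(BJ)/def2-SVP in the gas phase. Beside it, the calculation gives a 76.2 kcal/mol barrier in electronic energy above the minimum at the reactant end of the path at ωB97M-V/def2-TZVP//B3LYP-D3(BJ)/def2-SVP in the gas phase. On the height: the blind forecast of 58.0 kcal/mol for the barrier in electronic energy above the minimum at the reactant end of the path at B3LYP-D3(BJ)/def2-SVP in the gas phase came out 21.5 kcal/mol too low.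

Next I locate the saddle point within the bond changes. The calculation says that the transition state comes at 45% of the stretch of the path in which the bonds change. On the position: the blind forecast that the transition state would be late does not hold: judged by how far the bond changes have come, the transition state is central.

How do the two bonds of C7 share the work? For the forming bond, C7-C9 is half changed at 46% of the stretch of the path in which the bonds change. For the breaking bond, C7-C6 is half changed at 40% of that stretch. On the sequence: the blind forecast that the two bonds would change together along the path is one that the numbers lean against: they put the breaking bond C7-C6 ahead, though not by enough on every measure for a firm call.

Now the far side of the top. I look at the same triangle again, with C7 on its way to its new partner. 74% into the stretch of the path in which the bonds change, the electronic energy at B3LYP-D3(BJ)/def2-SVP in the gas phase stands at 68.1 kcal/mol above the minimum at the reactant end of the path; C7-C9 is 1.66 Å long (bond order 0.83), C7-C6 is 2.15 Å long (0.15). At this level, the drop from the top already shows that the reverse shift needs more activation than the forecaster expected.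

One question is left, the shape of the whole path. On that: the blind forecast that the path would run in one stage holds: the path has a single stage.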